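In `CC(=O)Oc1cc[c:8]([O:6][C:1](C)=[S:3])cc1>>CC(=O)Oc1cc[c:8]([S:3][C:1](C)=[O:6])cc1` I have one bond to make and one to break: C8-S3 forms and C8-O6 breaks. The aryl carbon C8 trades O6 for S3. Now I look at C1. In the reactant it holds O6 by a single bond and S3 by a double bond. In the product, O6-C1 rises to a double bond and C1-S3 drops to a single bond. C1 keeps its methyl group throughout. The ring has six carbons, and its other substituent, the acetate ester group, is drawn alike on both sides. The step drawn here, read from left to right, is a 1,3 shift of an aryl group from oxygen to sulfur in O-aryl thiono compounds.

That settles the structures, and now I ask for the height. How high is the saddle point? Which height do I mean, when one saddle point can carry several numbers? Does the kind of energy move it? Does the level? I pin down my convention now. Here the level is ωB97M-V/def2-TZVP//B3LYP-D3(BJ)/def2-SVP in the gas phase, energies are told in electronic energy and a barrier is measured from the minimum at the reactant end of the path, save where something else is named. My starting value is a barrier of 44.8 kcal/mol in electronic energy above the minimum at the reactant end of the path at ωB97M-V/def2-TZVP//B3LYP-D3(BJ)/def2-SVP in the gas phase.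

I walk through the kinds of energy one at a time. Zero-point energy comes next, and I note a barrier of 43.1 kcal/mol in electronic energy with zero-point energy above the minimum at the reactant end of the path at ωB97M-V/def2-TZVP//B3LYP-D3(BJ)/def2-SVP in the gas phase. The enthalpy of activation is the enthalpy of the transition state minus that of the reactant, the heat needed to reach the saddle point at constant pressure. For this step I write down a barrier of 43.1 kcal/mol in enthalpy above the minimum at the reactant end of the path at ωB97M-V/def2-TZVP//B3LYP-D3(BJ)/def2-SVP in the gas phase. The calculation puts the step at a barrier of 43.5 kcal/mol in free energy (harmonic, 1 atm) above the minimum at the reactant end of the path at ωB97M-V/def2-TZVP//B3LYP-D3(BJ)/def2-SVP in the gas phase. Now the low modes. I record a barrier of 43.3 kcal/mol in free energy (low modes after Grimme, 1 atm) above the minimum at the reactant end of the path at ωB97M-V/def2-TZVP//B3LYP-D3(BJ)/def2-SVP in the gas phase. The standard state is the last thing I change. The harmonic treatment stands at a barrier of 43.5 kcal/mol in free energy (harmonic, 1 M) above the minimum at the reactant end of the path at ωB97M-V/def2-TZVP//B3LYP-D3(BJ)/def2-SVP in the gas phase. The treatment after Grimme stands at a barrier of 43.3 kcal/mol in free energy (low modes after Grimme, 1 M) above the minimum at the reactant end of the path at ωB97M-V/def2-TZVP//B3LYP-D3(BJ)/def2-SVP in the gas phase.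

Next I keep the geometries and change the level. On the geometries optimised at B3LYP-D3(BJ)/def2-SVP, the saddle point's and those of the minima on both sides, the barrier in electronic energy above the minimum at the reactant end of the path in the gas phase comes to 42.5 kcal/mol at B3LYP-D3(BJ)/def2-SVP, 40.6 kcal/mol at B3LYP-D3(BJ)/def2-TZVP, 43.5 kcal/mol at PBE0-D3(BJ)/def2-SVP, 41.6 kcal/mol at PBE0-D3(BJ)/def2-TZVP and 44.8 kcal/mol at ωB97M-V/def2-TZVP. I take the geometry's own level as my reference and compare the others with it, one by one. Same functional, other basis set. Going from B3LYP-D3(BJ)/def2-SVP to B3LYP-D3(BJ)/def2-TZVP//B3LYP-D3(BJ)/def2-SVP, in electronic energy in the gas phase, lowers the barrier, counted from the minimum at the reactant end of the path, by 1.9 kcal/mol. Then the other functional on the same basis set. Going from B3LYP-D3(BJ)/def2-SVP to PBE0-D3(BJ)/def2-SVP//B3LYP-D3(BJ)/def2-SVP, in electronic energy in the gas phase, moves the barrier, counted from the minimum at the reactant end of the path, by 1.0 kcal/mol: the two values count as about the same. And that functional on the other basis set. Going from B3LYP-D3(BJ)/def2-SVP to PBE0-D3(BJ)/def2-TZVP//B3LYP-D3(BJ)/def2-SVP, in electronic energy in the gas phase, moves the barrier, counted from the minimum at the reactant end of the path, by 0.9 kcal/mol: the two values count as about the same.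

Where does the step lead? The step shows a -11.4 kcal/mol reaction energy in electronic energy between the minima at the two ends of the path at B3LYP-D3(BJ)/def2-SVP in the gas phase. The path ends with a -11.6 kcal/mol reaction energy in electronic energy between the minima at the two ends of the path at ωB97M-V/def2-TZVP//B3LYP-D3(BJ)/def2-SVP in the gas phase.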